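Look at the reactant `C[C:7]12C[CH:4]([C:8](N)=[O:6])[CH:3]1[O:5]2` with me and read off what sits where. C7 carries a methyl group and is bonded to the ring oxygen O5. C3 is bonded to that same O5, to C7 and to C4. C4 in turn bears the amide group, whose carbon is C8, with the carbonyl oxygen O6 and an amino group on it. Now look at the product `C[C:7]1([CH:3]=[O:5])C[CH:4]=[C:8](N)[O:6]1`. What has to happen? C7-O6 forms, so the amide oxygen ends up in a new ring. C7-O5 breaks and C3-C4 breaks. C3-O5 rises to a double bond, which leaves an aldehyde group on C7. C4-C8 rises to a double bond, and C8-O6 drops to a single bond. At the saddle point the reacting atoms form a ring of six atoms.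

The saddle point and the minima on both sides of it were optimised at B3LYP-D3(BJ)/def2-SVP; every other level is a single point on those geometries. Two questions are open for you. How high is the barrier? And how much does the number move when the level changes?

You need a convention before any energy: unless something else is named, an energy here is an electronic energy at B3LYP-D3(BJ)/def2-SVP in the gas phase, and a barrier is counted from the minimum at the reactant end of the path. For the geometry's own level, the calculation finds a barrier of 41.3 kcal/mol in electronic energy above the minimum at the reactant end of the path at B3LYP-D3(BJ)/def2-SVP in the gas phase. What comes out with the dispersion term left off? The answer is a barrier of 42.6 kcal/mol in electronic energy above the minimum at the reactant end of the path at B3LYP/def2-SVP//B3LYP-D3(BJ)/def2-SVP in the gas phase. Next in line you get a barrier of 50.1 kcal/mol in electronic energy above the minimum at the reactant end of the path at M06-2X/def2-TZVP//B3LYP-D3(BJ)/def2-SVP in the gas phase. The fourth value is a barrier of 45.3 kcal/mol in electronic energy above the minimum at the reactant end of the path at ωB97M-V/def2-TZVP//B3LYP-D3(BJ)/def2-SVP in the gas phase.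

Now the reaction energies, in the same order of levels. The geometry's own level yields a -12.6 kcal/mol reaction energy in electronic energy between the minima at the two ends of the path at B3LYP-D3(BJ)/def2-SVP in the gas phase. Then comes a -11.4 kcal/mol reaction energy in electronic energy between the minima at the two ends of the path at B3LYP/def2-SVP//B3LYP-D3(BJ)/def2-SVP in the gas phase. After that you have a -10.0 kcal/mol reaction energy in electronic energy between the minima at the two ends of the path at M06-2X/def2-TZVP//B3LYP-D3(BJ)/def2-SVP in the gas phase, and then a -10.5 kcal/mol reaction energy in electronic energy between the minima at the two ends of the path at ωB97M-V/def2-TZVP//B3LYP-D3(BJ)/def2-SVP in the gas phase.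

Only now the shifts in the barrier. On the dispersion term, at B3LYP-D3(BJ)/def2-SVP, in electronic energy, the D3(BJ) dispersion term lowers the barrier, counted from the minimum at the reactant end of the path, by 1.3 kcal/mol. What about the two single-point levels? Going from B3LYP-D3(BJ)/def2-SVP to M06-2X/def2-TZVP//B3LYP-D3(BJ)/def2-SVP, in electronic energy in the gas phase, raises the barrier, counted from the minimum at the reactant end of the path, by 8.8 kcal/mol. And for the other one, going from B3LYP-D3(BJ)/def2-SVP to ωB97M-V/def2-TZVP//B3LYP-D3(BJ)/def2-SVP, in electronic energy in the gas phase, raises the barrier, counted from the minimum at the reactant end of the path, by 4.0 kcal/mol.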